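`COC(=O)[CH:4]=[N+:3]=[N-:9].CC[C:8](C)=[CH2:2]`

The ring in which the bonds change has five atoms: C4, N3, N9, C2 and C8. Three of them come from methyl diazoacetate, `COC(=O)[CH:4]=[N+:3]=[N-:9]`, and two come from the alkene, `CC[C:8](C)=[CH2:2]`. In the diazo molecule the chain runs C4, N3, N9. C4 carries one hydrogen and the ester group, a methyl ester with its carbonyl carbon bonded directly to C4. N3 has the formal positive charge, and the terminal N9 has the formal negative charge. In the alkene, C2 is a methylene end with two hydrogens. C8, the other alkene carbon, carries a methyl group and an ethyl group and has no hydrogen.

Now the reacting atoms. In the same step, C4-C8 forms between the diazo carbon and the substituted alkene carbon, N9-C2 forms between the terminal nitrogen and the methylene end, C4-N3 drops to a single bond, and C8-C2 drops to a single bond.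

The product is `CC[C@@:8]1(C)[C@H:4](C(=O)OC)[N:3]=[N:9][CH2:2]1`. It is a five-membered ring with two adjacent nitrogens and three carbons, and it is drawn with no formal charges.

Going round the ring: C4 still has its hydrogen and the ester group, and it is now bonded to C8 and N3. N3 and N9 are joined by a double bond, as they are in the diazo molecule as drawn. N9 is bonded to C2, which is now a ring methylene with its two hydrogens. C2 closes back to C8, which holds the methyl and ethyl groups as a fully substituted ring carbon. The ester-bearing carbon and the carbon with the methyl and ethyl groups are therefore direct neighbours in the ring. Both C4 and C8 are drawn as stereocentres.

This reaction's class has a card, which rests on 55 reactions of our own computing; each is, as drawn, a 1,3-dipolar cycloaddition of a diazo compound to an alkene, and has a path that joins its two ends; all of them are computed here along the path that bonds the substituted carbon of the alkene to the carbon end of the dipole, pair a diazo compound with a 1,1-disubstituted alkene, and vary in the group on the diazo carbon and in the second group on the carbon that bears a methyl group. A barrier counts from the separated molecules; all energies are electronic, at ωB97M-V/def2-TZVP//B3LYP-D3(BJ)/def2-SVP in the gas phase. Eight of ten barriers of the card lie between 13.5 kcal/mol and 24.3 kcal/mol; the median is 18.8 kcal/mol. As an estimate for a member left out, the median of the others has a mean absolute error of 3.3 kcal/mol; for 47% of the members it lies within two kcal/mol. This reaction's own estimate, made without it, is 18.7 kcal/mol. Computed for this reaction itself, the barrier is 21.7 kcal/mol. Against the card's middle eight tenths this barrier lies inside the span. At 3.0 kcal/mol too low, the estimate's miss is about as large as the card's mean error of 3.3 kcal/mol. At the saddle point, for C4-C8 the card's middle eight tenths run from 2.23 Å to 2.31 Å, the card's estimate is 2.27 Å, the calculated length 2.27 Å; for N9-C2 the card's middle eight tenths run from 2.04 Å to 2.27 Å, the card's estimate is 2.12 Å, the calculated length 2.14 Å. Judged by how far the bond changes have come, the transition state is early.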